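`c1ccc([N-:4][N+:7]#[CH:9])cc1.[CH2:6]=[O:1]`

Can you walk me through how these two molecules close a ring?

Gladly. Start with the ring of reacting atoms, which has five members: N4, N7, C9, O1 and C6. Here is the reaction as drawn: `c1ccc([N-:4][N+:7]#[CH:9])cc1.[CH2:6]=[O:1]>>c1ccc([N:4]2[N:7]=[CH:9][O:1][CH2:6]2)cc1`.

As drawn, from left to right, this step is a 1,3-dipolar cycloaddition of a nitrile imine to a carbonyl group.

Take the drawing slowly, because each line of it tells you something. On the left, `c1ccc([N-:4][N+:7]#[CH:9])cc1` has a phenyl ring on N4, and N4 carries the formal negative charge. N4 is joined to N7, which carries the formal positive charge, and N7 is joined by a triple bond to C9, a carbon with one hydrogen. The partner, `[CH2:6]=[O:1]`, has two hydrogens on C6 and a double bond between C6 and O1.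

Now go to the right side and walk around the ring: N4 to N7, N7 to C9, C9 to O1, O1 to C6, and C6 back to N4. Two of those links are new: C9-O1 forms and N4-C6 forms, so a ring closes. O1-C6 drops to a single bond. C9-N7 is drawn triple on the left and double on the right. N4 now has three bonds, to the phenyl ring, to N7 and to C6, and the formal charges are gone.

The drawing tells you which atoms end up joined. It tells you nothing about the height of the path between the two sides or where its top lies, and those things need the calculation. Two conventions hold for all that comes. The level is B3LYP-D3(BJ)/def2-SVP in the gas phase and the energies are given in electronic energy, unless something else is named; a barrier is counted from the complex of the two partners. Bond orders are Wiberg bond orders in the IAO basis and charges are IAO charges.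

Now follow the path from the reactant end. Look at the two pairs of atoms, C9 and O1, then N4 and C6. At 24% of the stretch of the path in which the bonds change the electronic energy at B3LYP-D3(BJ)/def2-SVP in the gas phase is 6.0 kcal/mol above the complex of the two partners, with C9-O1 at 2.38 Å (bond order 0.10), N4-C6 at 2.31 Å (0.17).

Where does the transition state lie? The transition state comes at 42% of the stretch of the path in which the bonds change.

How high does it stand? The calculation finds a barrier in electronic energy above the complex of the two partners at B3LYP-D3(BJ)/def2-SVP in the gas phase that comes to 8.2 kcal/mol, with a barrier in electronic energy above the complex of the two partners at ωB97M-V/def2-TZVP//B3LYP-D3(BJ)/def2-SVP in the gas phase that comes to 9.1 kcal/mol beside it.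

How far have the two forming bonds come there? The two forming bonds have made 26% of their change in bond order at the transition state, on average: by that measure (under 40% early, over 60% late) it is early; where it lies on the way, in per cent of the stretch, is another measure.

Along the path the bonds change in one stage.

Look again at C9-O1 and N4-C6. At 76% of the stretch of the path in which the bonds change the electronic energy at B3LYP-D3(BJ)/def2-SVP in the gas phase is 12.3 kcal/mol below the complex of the two partners, with C9-O1 at 1.63 Å (bond order 0.77), N4-C6 at 1.88 Å (0.71). The point at 76% of that stretch is not the path's end: its energy stands 37.1 kcal/mol above the minimum at the product end of the path. The step has a reaction energy of -49.4 kcal/mol in electronic energy between the minima at the two ends of the path at B3LYP-D3(BJ)/def2-SVP in the gas phase.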